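`[NH:9]=[CH2:7].C=[C:6]=[CH:1][CH:8](N)O`

What does it cost to carry H8 from C8 over to N9 while C7 bonds to C6, and what does the transition state look like?

The forecaster thought of an ene reaction at first sight, with the imine as the enophile and the allene as the ene component. Let us walk through this slowly, and begin with what anyone can read off the drawing. Partner A is `C=[C:6]=[CH:1][CH:8](N)O`, which bears C1, H8, C6 and C8, and partner B is `[CH2:7]=[NH:9]`, which bears C7 and N9. C8 carries an amino group, a hydroxyl group and H8, and it is joined to C1. C1 is doubly bonded to C6, the central carbon of the allene. Two bonds form in this step, C7-C6 and N9-H8, and one breaks, C8-H8. C6-C1 drops to a single bond, C8-C1 rises to a double bond, and C7-N9 drops to a single bond. The atoms C7, C6, C1, C8, H8 and N9 make up a ring of six atoms at the transition state.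

Keep that drawing in mind and follow the forecaster, who had no number in hand. The forecaster reasoned that attack at the central carbon of the allene would relieve the cumulated arrangement and yield a conjugated diene. It argued that the amino and hydroxyl groups on C8 should weaken the carbon-hydrogen bond there. It thought that both groups should stabilise partial positive character at C8 in the transition state. It judged the imine nitrogen a good acceptor for the hydrogen. It reasoned that an imine should be more electrophilic at carbon than a simple alkene, so that C7-C6 should form readily. From these points the barrier was expected to lie well below that of a parent hydrocarbon ene reaction.

Then comes the geometry. The forecaster assumed that the forming carbon-carbon bond would still be long at the transition state. It expected the departing hydrogen to have moved only part of the way from C8, because it judged the reaction strongly exothermic and the loss of the hydrogen easy. The forecaster concluded that the transition state would be central.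

Let us turn to the calculation, one question at a time, beginning with the height of the climb. Energies are given in electronic energy at ωB97M-V/def2-TZVP//B3LYP-D3(BJ)/def2-SVP in the gas phase, unless something else is named, and a barrier is counted from the separated molecules. The calculation arrives at a barrier in electronic energy above the separated molecules at ωB97M-V/def2-TZVP//B3LYP-D3(BJ)/def2-SVP in the gas phase that comes to 34.6 kcal/mol. The blind forecast of 23.0 kcal/mol for the barrier in electronic energy above the separated molecules at ωB97M-V/def2-TZVP//B3LYP-D3(BJ)/def2-SVP in the gas phase lies 11.6 kcal/mol under the calculated value.

Next come the frontier orbitals of the two partners. Partner A has the HOMO of partner A at -6.5 eV at B3LYP-D3(BJ)/def2-SVP and the LUMO of partner A at 0.0 eV at B3LYP-D3(BJ)/def2-SVP. Partner B has the HOMO of partner B at -7.3 eV at B3LYP-D3(BJ)/def2-SVP and the LUMO of partner B at -0.4 eV at B3LYP-D3(BJ)/def2-SVP. Across the pair, the gap from the HOMO of partner A to the LUMO of partner B at B3LYP-D3(BJ)/def2-SVP, 6.1 eV, is smaller than the gap from the HOMO of partner B to the LUMO of partner A at B3LYP-D3(BJ)/def2-SVP, 7.3 eV.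

Look now at the saddle point itself. The optimised structure has a single imaginary frequency of 1008i cm-1. How is that motion shared out among the bonds that form and break? Of the stretching of the three forming and breaking bonds in the imaginary mode, N9-H8 makes up 56%. Of the stretching of the three forming and breaking bonds in the imaginary mode, C8-H8 makes up 39%, and of the stretching of the three forming and breaking bonds in the imaginary mode, C7-C6 makes up 4%.

On to the distances, beginning with the carbon-carbon bond that closes the ring. Its finished length is C7-C6 at 1.52 Å at the product end of the path. Step back along the path and the calculation holds C7-C6 at 2.17 Å at the transition state. The forecast of 2.20 Å for C7-C6 is 0.03 Å longer than the calculated value and counts as a hit.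

Cross to the other side of the ring. H8 sets out from C8 with C8-H8 at 1.12 Å at the reactant end of the path, and next comes C8-H8 at 1.28 Å at the transition state. The forecast of 1.32 Å for C8-H8 is 0.04 Å longer than the calculated value and counts as a hit. N9 receives H8 with N9-H8 at 1.44 Å, then N9-H8 at 1.02 Å at the product end of the path.

For the remaining question we need one more measure. By bond order is meant the Wiberg bond order in the IAO basis, by charge the IAO charge, at B3LYP-D3(BJ)/def2-SVP. The two forming bonds stand side by side: the bond order of C7-C6 at the transition state, 0.37, and that of N9-H8, 0.34, are about the same. The bond that breaks has C8-H8 with a bond order of 0.54 at the transition state. The other three bonds of the ring show C6-C1 with a bond order of 1.54, C8-C1 with a bond order of 1.17 and C7-N9 with a bond order of 1.53.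

How far has each bond come on its way from reactant to product? C7-C6 has made 36% of its change in bond order. N9-H8 has made 37% of its change in bond order, and C8-H8 has made 41% of its change in bond order. At the transition state, C8-H8 and C7-C6 are about equally far along. On average the three forming and breaking bonds stand at 38% of their change in bond order at the transition state. As for the look of the transition state, the blind forecast that the transition state would be central does not hold: this is an early transition state.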